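What do the drawn structures show before any energy is asked for? In `Brc1ccc(/[CH:9]=[CH:8]/[CH2:5][O:3][C:1]#[N:7])cc1` the cyanate group hangs by O3 on the methylene carbon C5, next to the alkene carbons C8 and C9, and C9 bears the bromophenyl ring. In `Brc1ccc([C@@H:9]([N:7]=[C:1]=[O:3])[CH:8]=[CH2:5])cc1` the nitrogen N7 sits on C9, which still carries the ring. N7-C9 forms and O3-C5 breaks. C8-C9 drops to a single bond, C1-N7 drops to a double bond, and C5-C8 and C1-O3 each rise to a double bond. The reacting atoms form a ring of six atoms at the transition state.

How high should the climb be, and where should the step end? The forecaster reasoned that turning the oxygen-bound cyanate into the nitrogen-bound isocyanate should release energy and should also ease the climb. It expected the alkene to give up its conjugation with the ring, which should take back part of that release. The forecaster thought that the ring on C9 would hamper the cyclic arrangement, while it could also steady positive character at that carbon, and it judged that the two effects would cancel.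

A barrier needs a convention before it means anything: energies are given in electronic energy at ωB97M-V/def2-TZVP//B3LYP-D3(BJ)/def2-SVP in the gas phase, unless something else is named, and a barrier is counted from the reactant at its lowest located minimum. The saddle point then stands at a barrier of 18.0 kcal/mol in electronic energy above the reactant at its lowest located minimum at ωB97M-V/def2-TZVP//B3LYP-D3(BJ)/def2-SVP in the gas phase. On the climb: the blind forecast of 23.0 kcal/mol for the barrier in electronic energy above the reactant at its lowest located minimum at ωB97M-V/def2-TZVP//B3LYP-D3(BJ)/def2-SVP in the gas phase was 5.0 kcal/mol too high. The end of the step lies at a -23.7 kcal/mol reaction energy in electronic energy between the separate, relaxed molecules of the two sides at ωB97M-V/def2-TZVP//B3LYP-D3(BJ)/def2-SVP in the gas phase. The blind forecast of -20.0 kcal/mol for the reaction energy in electronic energy between the separate, relaxed molecules of the two sides at ωB97M-V/def2-TZVP//B3LYP-D3(BJ)/def2-SVP in the gas phase was 3.7 kcal/mol too high.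

Which kind of energy is meant? With vibrations at rest included, going from electronic energy to electronic energy with zero-point energy at B3LYP-D3(BJ)/def2-SVP in the gas phase lowers the barrier, counted from the reactant at its lowest located minimum, by 1.3 kcal/mol. For the thermal step, going from electronic energy to enthalpy at B3LYP-D3(BJ)/def2-SVP in the gas phase lowers the barrier, counted from the reactant at its lowest located minimum, by 1.6 kcal/mol. Next comes a barrier of 17.8 kcal/mol in free energy (harmonic, 1 atm) above the reactant at its lowest located minimum at ωB97M-V/def2-TZVP//B3LYP-D3(BJ)/def2-SVP in the gas phase. The standard state of a free energy for dissolved species is a fixed reference concentration in place of a fixed reference pressure of the gas. Changing it here leaves a barrier of 17.8 kcal/mol in free energy (harmonic, 1 M) above the reactant at its lowest located minimum at ωB97M-V/def2-TZVP//B3LYP-D3(BJ)/def2-SVP in the gas phase. Treating the soft vibrations separately yields a barrier of 17.3 kcal/mol in free energy (low modes after Grimme, 1 atm) above the reactant at its lowest located minimum at ωB97M-V/def2-TZVP//B3LYP-D3(BJ)/def2-SVP in the gas phase.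

From where is the count taken? A second starting point gives a barrier of 18.1 kcal/mol in electronic energy above the minimum at the reactant end of the path at ωB97M-V/def2-TZVP//B3LYP-D3(BJ)/def2-SVP in the gas phase.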